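Take `Br[C:1]([CH:4]=[CH2:5])=[CH2:9].[CH2:6]=[O:8]>>Br[C:1]1=[CH:4][CH2:5][O:8][CH2:6][CH2:9]1` and name the bonds to be made and broken: you can begin with C9-C6 and C5-O8, which stand only on the right. As drawn, from left to right, this step is a hetero-Diels-Alder reaction of a diene with a heterodienophile. What are the molecules? On the left you have a bromobutadiene, its chain running C9, C1, C4, C5, with double bonds at C9-C1 and C4-C5, and formaldehyde, with its double bond at C6-O8. On the right you have one molecule, a six-membered ring of C1, C4, C5, O8, C6 and C9, with one oxygen atom in it. Which bonds are new? C9-C6 forms between carbon and carbon, and C5-O8 forms between carbon and oxygen. What is gone? The three double bonds of the left side: C9-C1 drops to a single bond, C4-C5 drops to a single bond, and C6-O8 drops to a single bond, while C1-C4 rises to a double bond. What sits at the reacting atoms? C9 and C5 are methylene ends, C6 carries two hydrogens, and O8 carries no other atom. The bromine sits on C1, bonded directly to C9. Both levels are run on one set of geometries, from B3LYP-D3(BJ)/def2-SVP; a reaction energy is the difference between the separate, relaxed molecules of the two sides; the energies are electronic, in the gas phase. For this step the calculation gives a reaction energy of -33.0 kcal/mol at B3LYP-D3(BJ)/def2-SVP and of -26.9 kcal/mol at B3LYP-D3(BJ)/def2-TZVP; that is a shift of +6.1 kcal/mol. Over 648 counted steps of this class, shifts run from +4.2 kcal/mol to +7.8 kcal/mol in eight cases of ten, with a median of +6.6 kcal/mol; among those counted, this step lies inside that span. For a further step of this class, the reaction energy at B3LYP-D3(BJ)/def2-TZVP is estimated as the one at B3LYP-D3(BJ)/def2-SVP plus 6.6 kcal/mol, give or take 2.4 kcal/mol, that span's farthest reach from its median; such a margin covers the move from one level to the other and says nothing of the error left at the second. This step by the rule: -33.0 kcal/mol plus 6.6 kcal/mol comes to -26.4 kcal/mol; at B3LYP-D3(BJ)/def2-TZVP the calculation gives -26.9 kcal/mol; the difference, 0.5 kcal/mol, is inside the margin.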